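Which bonds change in this step, and how high is its barrier?

The bonds to be made and broken stand in `COC[N+:4]([BH3-:9])=[CH2:8]>>COC[N:4]([BH2:9])[CH3:8]`: H9-C8 forms and B9-H9 breaks. The step drawn here, read from left to right, is a hydride shift from boron to carbon in the Lewis adduct of a borane and an imine. The step starts from the Lewis adduct of the borane and the imine, and the B-N bond stays; the saddle point and the path are computed here for that adduct alone, in the gas phase.

In the reactant, N4 bears a methoxymethyl group and is joined to B9 by a single bond and to the methylene carbon C8 by a double bond. B9 bears three hydrogens, H9 among them, and C8 bears two. N4 carries a formal positive charge and B9 a formal negative charge. B9 and C8 are both attached to N4, and neither is bonded to the other. In the product, C8-N4 drops to a single bond and C8 is a methyl carbon that bears the former H9. B9 now bears two hydrogens, and the formal charges on N4 and B9 are gone.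

Both barriers start from the reactant at its lowest located minimum; B3LYP-D3(BJ)/def2-SVP, gas phase, is the level of geometries, harmonic frequencies and energies alike; in this class one molecule passes through the saddle point. The zero-point energy is the vibrational energy left at absolute zero; the saddle point's share less the starting point's is added to the electronic barrier. This step has an electronic barrier of 30.1 kcal/mol; with zero-point energy it stands at 28.7 kcal/mol: a correction of -1.4 kcal/mol. With 108 of the class's steps counted the median correction is -1.4 kcal/mol; four in five range from -1.7 kcal/mol to -0.9 kcal/mol; the step told here lies inside that range. Once 1.4 kcal/mol was taken off, the electronic barrier came within the margin, 0.5 kcal/mol, of the barrier with zero-point energy in at least four of five counted steps; estimate a further step likewise. Here: 28.7 kcal/mol with the median correction, 28.7 kcal/mol by the calculation: 0.0 kcal/mol apart, inside the margin.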